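A: Start with what is drawn. The reactant is `[H]/N=[CH:6]/[CH:8]([NH2:3])C[C:9](C)=[O:7]`. C8 carries the amino group with N3 and H3, the aldimine carbon C6, and a methylene group that links it to C9. C9 is the ketone carbon, with O7 and a methyl group on it.

B: And the product?

A: It is `[H]/[N:3]=[CH:8]/C[C:9](C)([OH:7])/[CH:6]=N/[H]`. C6 now sits on C9, next to the methyl group and a hydroxyl group made of O7 and the former H3. C8 has become an imine carbon bound to N3.

B: Then the list of changes can be read off. C8-C6 breaks and C9-C6 forms. N3-H3 breaks and O7-H3 forms. C8-N3 rises to a double bond, and C9-O7 drops to a single bond.

A: Yes. The atoms C6, C8, N3, H3, O7 and C9 make up a ring of six at the transition state.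

B: What would one say from the structures alone?

A: The forecaster reasoned that the lone pair on N3 starts the change by pushing toward C8 and expelling C6. It thought that the ketone carbon, with its methyl group, would be slow to accept C6. So it expected the rupture of C8-C6 to come before the closing of C9-C6.

B: And the height of the climb?

A: The forecaster argued that a carbon-carbon single bond should be costly to break with no charged catalyst and no solvent to help. It judged the overall change to be close to thermoneutral, so it expected a central transition state. The forecaster concluded that breaking before making through one saddle would give a path in two stages.

B: Then follow the path. What are the conventions?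

A: For the energies, the level is B3LYP-D3(BJ)/def2-SVP in the gas phase and the energies are given in electronic energy, unless something else is named; a barrier is counted from the minimum at the reactant end of the path. For the bonds, the bond orders are of Wiberg's kind, in the IAO basis.

B: Take a point on the climb and look at the two carbon-carbon distances and at H3.

A: There, 24% into the stretch of the path in which the bonds change, the electronic energy at B3LYP-D3(BJ)/def2-SVP in the gas phase stands at 44.5 kcal/mol above the minimum at the reactant end of the path; C9-C6 is 2.21 Å long (bond order 0.13), O7-H3 is 1.85 Å long (0.06), C8-C6 is 1.94 Å long (0.69), N3-H3 is 1.02 Å long (0.84).

B: Next I want the top. Where does it lie?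

A: The transition state lies at 54% of the stretch of the path in which the bonds change. With the eye on the same four bonds, 54% into the stretch of the path in which the bonds change, the electronic energy at B3LYP-D3(BJ)/def2-SVP in the gas phase stands at 62.0 kcal/mol above the minimum at the reactant end of the path; C9-C6 is 1.93 Å long (bond order 0.49), O7-H3 is 1.67 Å long (0.15), C8-C6 is 2.19 Å long (0.29), N3-H3 is 1.06 Å long (0.75).

B: That is the barrier, then?

A: The path's own summit corresponds to a 62.0 kcal/mol barrier in electronic energy above the minimum at the reactant end of the path at B3LYP-D3(BJ)/def2-SVP in the gas phase. A single point on the same geometry gives a 66.4 kcal/mol barrier in electronic energy above the minimum at the reactant end of the path at ωB97M-V/def2-TZVP//B3LYP-D3(BJ)/def2-SVP in the gas phase.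

B: How does the proton stand relative to the carbon transfer?

A: As for the sequence, along the path C8-C6 changes before N3-H3. On the other side of the ring, along the path C9-C6 changes before O7-H3.

B: And the two bonds to H3 themselves?

A: Along the path N3-H3 and O7-H3 change together.

B: Now the forecast, item by item. The height?

A: The blind forecast of 39.0 kcal/mol for the barrier in electronic energy above the minimum at the reactant end of the path at B3LYP-D3(BJ)/def2-SVP in the gas phase lies 23.0 kcal/mol under the calculated value.

B: The two carbon-carbon bonds?

A: On their sequence, the blind forecast that C8-C6 would change before C9-C6 along the path has the numbers leaning its way: they put C8-C6 ahead, though not by enough on every measure for a firm call.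

B: The place of the saddle point?

A: The forecast that the transition state would be central does not hold: judged by how far the bond changes have come, the transition state is early.

B: What remains is the shape of the path.

A: Concerning that shape, the forecast that the path would run in two stages does not hold: along the path the bonds change in one stage.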